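Put yourself where the forecaster stood. You have the structures, you are told which bonds change, you know the level and the medium, and that is all. You have no energy, no distance and no bond order in front of you. What can you read off? Start with the step as drawn: `FC(F)(F)[C@@H:5]([C@H:1](F)[CH:2]=[CH2:9])[CH:6]=[CH2:3]>>FC(F)(F)/[CH:5]=[CH:6]\[CH2:3][CH2:9]/[CH:2]=[CH:1]\F`. The step drawn here, read from left to right, is a Cope rearrangement.

Look at the left side. C1 carries a fluorine, C5 carries the trifluoromethyl group, and these two carbons are joined to each other. Each of them also holds an alkene: C2 double-bonded to C9 on C1, and C6 double-bonded to C3 on C5. So the two alkene ends, C9 and C3, are the atoms that meet. Now the right side. C9-C3 forms and C1-C5 breaks. C2-C1 rises to a double bond, and so does C5-C6. C9-C2 drops to a single bond, and so does C6-C3. The fluorine now sits on a double-bond carbon, C1, the trifluoromethyl group sits on another, C5, and C3 and C9 are two methylene units in the chain between them.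

What would you make of that? The forecaster reasoned that the fluorine on C1 would weaken the carbon-carbon bond next to it. It reasoned that the trifluoromethyl group on the neighbouring carbon would burden the reactant, and that separating C1 and C5 would relieve this. Both effects should help C1-C5 to break. The forecaster expected a step running downhill, and expected the barrier to lie below that of the unsubstituted parent.

And the geometry? C1-C5 should be stretched past a normal single bond, yet it should stop short of coming apart. The forecaster expected C9-C3 to be the longer of the two, since the unsubstituted ends would attract each other only weakly at that stage. What about the look of the saddle point? The forecaster concluded that a long forming bond in a downhill step would mean an early transition state.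

Now to the calculation. The setting, unless another is named: electronic energy, ωB97M-V/def2-TZVP//B3LYP-D3(BJ)/def2-SVP, the gas phase, with a barrier measured from the reactant at its lowest located minimum. What separates the two ends of the step? The computed answer is a 0.7 kcal/mol reaction energy at ωB97M-V/def2-TZVP//B3LYP-D3(BJ)/def2-SVP in the gas phase, in electronic energy, between the reactant and the product, each at its lowest located minimum. And how high is the climb? The calculation arrives at a 37.5 kcal/mol barrier at ωB97M-V/def2-TZVP//B3LYP-D3(BJ)/def2-SVP in the gas phase, in electronic energy, above the reactant at its lowest located minimum. The blind forecast of 28.0 kcal/mol for the barrier in electronic energy above the reactant at its lowest located minimum at ωB97M-V/def2-TZVP//B3LYP-D3(BJ)/def2-SVP in the gas phase came out 9.5 kcal/mol too low.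

Next, the distances at the saddle point. Take the bond that forms. The optimised structure has C9-C3 measuring 2.10 Å at the transition state, against C9-C3 measuring 1.55 Å at the product end of the path. The blind forecast of 2.25 Å for C9-C3 at the transition state came out 0.15 Å too long, which counts as a hit. What of the bond that breaks? Here you start from C1-C5 measuring 1.55 Å at the reactant end of the path and reach C1-C5 measuring 2.08 Å at the transition state. The forecast of 2.15 Å for C1-C5 came out 0.07 Å too long, which counts as a hit. Set side by side, C9-C3 at the transition state, 2.10 Å, and C1-C5, 2.08 Å, are about the same.

By bond order is meant the Wiberg bond order in the IAO basis, by charge the IAO charge, at B3LYP-D3(BJ)/def2-SVP. With that in hand, how far have the bonds come at the saddle point? For the bond that forms and the bond that breaks you find a bond order of 0.46 for C9-C3 at the transition state and a bond order of 0.44 for C1-C5. On the fluorine side stand a bond order of 1.39 for C2-C1 and a bond order of 1.44 for C9-C2. On the trifluoromethyl side stand a bond order of 1.38 for C5-C6 and a bond order of 1.46 for C6-C3. In terms of progress, C9-C3 stands at 47% of its change in bond order, and C1-C5 stands at 53% of its change in bond order. The two forming and breaking bonds have made 50% of their change in bond order on average. The saddle point carries a synchronicity of 0.94 at the transition state. Along the path the bonds change in one stage. Last, the position of the saddle point: the blind forecast that the transition state would be early does not hold: the saddle point is central.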